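`C[C:3]#[N+:7][CH2-:8].C[C:6](CC#N)=[CH2:2]`

One reactant carries a methyl group on C3; next along its chain stand the positively charged N7 and then C8, a methylene end with a formal negative charge. The other reactant has a bare methylene end at C2, while C6 holds a methyl group and a cyanomethyl group, whose cyano group lies one carbon away from C6. The step as drawn is `C[C:3]#[N+:7][CH2-:8].C[C:6](CC#N)=[CH2:2]>>C[C:3]1=[N:7][CH2:8][CH2:2][C@@:6]1(C)CC#N`. As drawn, from left to right, this step is a 1,3-dipolar cycloaddition of a nitrile ylide to an alkene. Two bonds form, C3-C6 and C8-C2, while C6-C2 drops to a single bond and C3-N7 drops from a triple to a double bond. The atoms C3, N7, C8, C2 and C6 make up the five-membered ring of the product, and C6 keeps both of its substituents there.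

The saddle point and the minima on both sides were optimised at B3LYP-D3(BJ)/def2-SVP; each other level here is a single point on those geometries. How high is the barrier of this step, and how far does that number differ from level to level? What follows is electronic energy at B3LYP-D3(BJ)/def2-SVP in the gas phase, with each barrier counted from the separated molecules, wherever nothing else is named.

The shifts come first. One single point keeps the basis set of the optimisation. With B3LYP-D3(BJ)/def2-SVP as the reference, B3LYP/def2-SVP//B3LYP-D3(BJ)/def2-SVP gives a barrier, counted from the separated molecules, that is 8.6 kcal/mol higher, in electronic energy in the gas phase. Two further single points use a second functional, with one basis set after the other. The first of them uses the split-valence basis set. With B3LYP-D3(BJ)/def2-SVP as the reference, M06-2X/6-31G(d)//B3LYP-D3(BJ)/def2-SVP moves the barrier, counted from the separated molecules, by no more than 0.3 kcal/mol, in electronic energy in the gas phase: the two values count as about the same. The last single point uses the triple-zeta basis set. With B3LYP-D3(BJ)/def2-SVP as the reference, M06-2X/def2-TZVP//B3LYP-D3(BJ)/def2-SVP gives a barrier, counted from the separated molecules, that is 3.3 kcal/mol higher, in electronic energy in the gas phase.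

Now the barriers themselves, in the same order of levels. The geometry's own level gives a barrier of 2.5 kcal/mol above the separated molecules, in electronic energy at B3LYP-D3(BJ)/def2-SVP in the gas phase. The next entry is a barrier of 11.1 kcal/mol above the separated molecules, in electronic energy at B3LYP/def2-SVP//B3LYP-D3(BJ)/def2-SVP in the gas phase. With the second functional, the calculation arrives at a barrier of 2.8 kcal/mol above the separated molecules, in electronic energy at M06-2X/6-31G(d)//B3LYP-D3(BJ)/def2-SVP in the gas phase. The triple-zeta single point has a barrier of 5.8 kcal/mol above the separated molecules, in electronic energy at M06-2X/def2-TZVP//B3LYP-D3(BJ)/def2-SVP in the gas phase.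

The two ends of the step remain to be compared, again level by level. The optimised minima carry a -70.4 kcal/mol reaction energy between the separate, relaxed molecules of the two sides, in electronic energy at B3LYP-D3(BJ)/def2-SVP in the gas phase. Next in the sequence stands a -61.9 kcal/mol reaction energy between the separate, relaxed molecules of the two sides, in electronic energy at B3LYP/def2-SVP//B3LYP-D3(BJ)/def2-SVP in the gas phase. The second functional then provides a -81.1 kcal/mol reaction energy between the separate, relaxed molecules of the two sides, in electronic energy at M06-2X/6-31G(d)//B3LYP-D3(BJ)/def2-SVP in the gas phase. Its triple-zeta single point closes the series with a -73.4 kcal/mol reaction energy between the separate, relaxed molecules of the two sides, in electronic energy at M06-2X/def2-TZVP//B3LYP-D3(BJ)/def2-SVP in the gas phase.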